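At the reactant end of the path, with every bond still as drawn, stands the left side of `Clc1ccc([C@@H:1]2[CH:5]=[CH:8][CH2:4][N:3]=[N:2]2)cc1>>Clc1ccc(/[CH:1]=[CH:5]\[CH:8]=[CH2:4])cc1.[N:3]#[N:2]`. As drawn, from left to right, this step is a retro-Diels-Alder loss of dinitrogen from a 3,6-dihydropyridazine to a diene.

The reactant is a six-membered ring of four carbon atoms and two nitrogen atoms. Going round it from the carbon that bears the aryl group, the atoms are C1, C5, C8, C4, N3 and N2, and N2 is bonded back to C1. Two double bonds are drawn in this ring: C5-C8 between two carbon atoms and N3-N2 between the two nitrogen atoms. The other four ring bonds, C1-C5, C8-C4, C4-N3 and C1-N2, are drawn single.

The atoms at the two ends of the nitrogen unit carry different groups. C1 bears one hydrogen and a para-chlorophenyl group, and it is the one stereocentre of the molecule. C4 is a methylene group, with two hydrogens and no other substituent. C5, the ring neighbour of C1, and C8, the ring neighbour of C4, carry one hydrogen each. N2 and N3 bear no substituent. The chlorine sits on the aryl ring, para to the bond that joins this ring to C1.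

Now the changes between the two ends of the step. Two bonds break, C1-N2 and C4-N3, and the one ring opens into two molecules. N3-N2 rises to a triple bond, and the two nitrogen atoms leave as dinitrogen, `N#N`. C1-C5 rises to a double bond, C8-C4 rises to a double bond, and C5-C8 drops to a single bond. The four carbon atoms stay connected in the chain C1, C5, C8, C4, and this chain is the backbone of the diene `[CH2:4]=[CH:8]/[CH:5]=[CH:1]\c1ccc(Cl)cc1`. In the diene, C4 is a terminal methylene group and the aryl group remains on C1. The double bond between C1 and C5 is drawn cis, with the aryl group and C8 on the same side of it. The aryl ring and its chlorine appear unchanged on both sides of the reaction.

The question for this step is how far these bonds have come where the path crosses its saddle point.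

At B3LYP-D3(BJ)/def2-SVP in the gas phase: electronic energies, counted from the minimum at the reactant end of the path; a bond's progress is the share made of its change in Wiberg bond order between the path's two ends. The step has a barrier of 8.5 kcal/mol and a reaction energy of -33.5 kcal/mol. The saddle point in numbers: C1-N2 1.96 Å (bond order 0.50) and C4-N3 1.71 Å (bond order 0.67). On the mean the two breaking bonds have come 37% of their way at the saddle point; the 274 steps of its class computed alike show a median of 38%, eight of ten between 35% and 41%: this step lies inside that span. These steps split at their median reaction energy, -31.5 kcal/mol: the more downhill half has its saddle points at a median of 38%, the other half at 39%: within a point of each other: in this class the two halves do not part; this step is of the more downhill half. Three classes computed alike, in the order of their median reaction energies, each with that median and with the median of how far the bonds have come at its saddle points: this step's own class, 274 steps: -31.5 kcal/mol, 38%; 68 steps of the kind a [2+2] cycloaddition of two ketenes to a cyclobutane-1,3-dione: -27.8 kcal/mol, 39%; 152 steps of the kind a [1,5]-sigmatropic shift of a silyl group around a cyclopentadiene ring: +1.4 kcal/mol, 51%. On a next step of this step's class allow for 3 points to either side of the class's median: eight of ten or more of its steps lie within that.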